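Look at `C[C:9](/[CH:1]=[N:6]/c1ccc(Cl)cc1)=[N+:4]=[N-:8]>>C[c:9]1[cH:1][n:6](-c2ccc(Cl)cc2)[n:8][n:4]1`: which bonds among N6, N8, C1 and C9 have to be made, and which have to be broken? The step drawn here, read from left to right, is a ring closure of an alpha-diazoimine to a 1,2,3-triazole. Read the left side with me. What is the starting molecule? Its carbon C9 carries a methyl group and a diazo unit, with N4 bonded to C9 and N8 at the open end of that unit. N4 bears the formal plus charge and N8 the formal minus charge. C9 is also bonded to C1, a carbon with one hydrogen, and C1 is joined by a double bond to N6, the imine nitrogen. N6 carries the para-chlorophenyl group. What does the drawing ask of you? The one bond that forms is N6-N8, between the imine nitrogen and the end nitrogen of the diazo unit, and none of the bonds between these atoms breaks outright. C1-C9, single on the left, rises to a double bond. N6-C1, double on the left, drops to a single bond, and so does C9-N4. And the right side? It is a neutral five-membered ring. In that ring N4 and N8 carry ring bonds alone, the methyl group stands on C9, the hydrogen on C1 and the para-chlorophenyl group on N6. Measured from the minimum at the reactant end of the path, the two barriers share one level, B3LYP-D3(BJ)/def2-SVP, which also gave geometries and harmonic frequencies; the gas counts as ideal, 1 atm, 298.15 K; in this class one molecule passes through the saddle point. To the electronic barrier are added the changes in zero-point energy and thermal enthalpy and the entropy term, which is minus the temperature times the change in entropy. This step's barrier: 6.7 kcal/mol in electronic energy, 7.3 kcal/mol in free energy; the correction is +0.6 kcal/mol. A lone molecule gives up neither its translation nor much of its rotation on the way up, so the entropy term stays small: +1.4 kcal/mol. 38 of this class's steps give a median correction of +0.8 kcal/mol; their middle four fifths span +0.2 kcal/mol to +1.1 kcal/mol; the step told here lies inside that range. On a further step of the class add 0.8 kcal/mol to the electronic barrier and keep a margin of 0.6 kcal/mol: that held in at least four of five counted steps. This step's own sum, 7.5 kcal/mol, misses the computed 7.3 kcal/mol by 0.2 kcal/mol: inside the margin.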